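What sits on the reacting atoms here? You can read it off the drawing: `[N-:7]=[N+:5]=[O:9].COC(=O)c1ccc([C:8]#[C:4]C)cc1>>COC(=O)c1ccc(-[c:8]2[n:7][n:5][o:9][c:4]2C)cc1`. As drawn, from left to right, this step is a 1,3-dipolar cycloaddition of nitrous oxide to an alkyne.

Start with the alkyne, `COC(=O)c1ccc([C:8]#[C:4]C)cc1`. Its triple bond joins C4 and C8. C4 carries a methyl group. C8 carries a benzene ring, and that ring bears a methyl ester group at the position opposite C8. Now take the other partner, `[N-:7]=[N+:5]=[O:9]`. You see a chain of three atoms with N5 in the middle, joined by one double bond to O9 and by another to N7. Where are the formal charges? N7 carries the negative charge and N5 the positive one, while O9 carries none.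

Which end of the chain meets which carbon? O9 meets C4 and N7 meets C8, and two bonds form: O9-C4 and N7-C8. What becomes of the multiple bonds you started with? C4-C8, drawn triple in the alkyne, and O9-N5 and N5-N7, drawn double in the chain, now stand as bonds of a ring. The product, `COC(=O)c1ccc(-[c:8]2[n:7][n:5][o:9][c:4]2C)cc1`, holds that new five-membered ring, with C4 bearing the methyl group and C8 the benzene ring, and it carries no formal charge.

Barriers from the separated molecules, in electronic energy, in the gas phase, on geometries optimised at B3LYP-D3(BJ)/def2-SVP. From B3LYP-D3(BJ)/def2-SVP to B3LYP-D3(BJ)/def2-TZVP this step's barrier goes from 25.0 kcal/mol to 28.2 kcal/mol: by +3.2 kcal/mol. Eight of ten of the 119 steps of its class computed alike show a move between +2.9 kcal/mol and +3.5 kcal/mol, with a median of +3.2 kcal/mol: this step lies inside that span. The class's median added to the barrier at B3LYP-D3(BJ)/def2-SVP estimates the barrier at B3LYP-D3(BJ)/def2-TZVP for a next step computed alike, 0.3 kcal/mol being the allowance: eight of ten or more of the counted steps lay inside. By themselves this step's two barriers differ by 3.2 kcal/mol; the median puts the sum at 28.2 kcal/mol, a distance of 0.0 kcal/mol: within the allowance. This step is one of the 119 steps counted.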